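`Cc1ccc([Si:4](C)(C)[CH2:5][C:8]#[N:9])cc1`

In the reactant, the silicon atom Si4 carries two methyl groups, a para-tolyl ring and the methylene carbon C5, and C5 is bonded to the cyano group, in which C8 is triple-bonded to the terminal nitrogen N9. The reaction as drawn is `Cc1ccc([Si:4](C)(C)[CH2:5][C:8]#[N:9])cc1>>Cc1ccc([Si:4](C)(C)[N:9]=[C:8]=[CH2:5])cc1`. As drawn, from left to right, this step is a 1,3 shift of silicon from carbon to nitrogen in alpha-silyl nitriles. The drawing fixes the bond changes: the Si4-C5 bond breaks and the Si4-N9 bond forms. C5-C8 rises to a double bond, and C8-N9 goes from a triple to a double bond, so the product carries silicon on a cumulated chain of N9, C8 and C5.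

The forecaster pictured a cyclic arrangement in which silicon slides across the cyano group and expands its coordination sphere. The forecaster reasoned that silicon would tolerate such an arrangement well. It also argued that the cyclic geometry would be costly and that C8 would have to bend substantially for silicon to reach N9. The forecaster concluded that the shift would be feasible but would carry a price in energy. For the end of the path, the forecaster reasoned that the new silicon-nitrogen bond would be stronger than the silicon-carbon bond it replaces. It thought that the cumulated bonds would roughly cancel that gain. The forecaster expected the nitrile to be the favoured isomer, so the step should be mildly uphill.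

Here the level is ωB97M-V/def2-TZVP//B3LYP-D3(BJ)/def2-SVP in the gas phase, energies are told in electronic energy and a barrier is measured from the reactant at its lowest located minimum, save where something else is named. The calculation places the saddle point at a 52.3 kcal/mol barrier at ωB97M-V/def2-TZVP//B3LYP-D3(BJ)/def2-SVP in the gas phase, in electronic energy, above the reactant at its lowest located minimum. The blind forecast of 35.0 kcal/mol for the barrier in electronic energy above the reactant at its lowest located minimum at ωB97M-V/def2-TZVP//B3LYP-D3(BJ)/def2-SVP in the gas phase was 17.3 kcal/mol too low.

With zero-point energy included, the same saddle point stands at a 51.0 kcal/mol barrier at ωB97M-V/def2-TZVP//B3LYP-D3(BJ)/def2-SVP in the gas phase, in electronic energy with zero-point energy, above the reactant at its lowest located minimum. The enthalpy counterpart is a 50.6 kcal/mol barrier at ωB97M-V/def2-TZVP//B3LYP-D3(BJ)/def2-SVP in the gas phase, in enthalpy, above the reactant at its lowest located minimum. Passing to free energy, the computed value is a 51.5 kcal/mol barrier at ωB97M-V/def2-TZVP//B3LYP-D3(BJ)/def2-SVP in the gas phase, in free energy (harmonic, 1 atm), above the reactant at its lowest located minimum. At B3LYP-D3(BJ)/def2-SVP in the gas phase, free energy (harmonic, 1 atm) in place of electronic energy moves the barrier, counted from the reactant at its lowest located minimum, by 0.8 kcal/mol: the two values count as about the same. The treatment of low modes after Grimme gives each vibration an entropy between that of a harmonic oscillator and that of a free rotor, closer to the rotor the softer the vibration, while zero-point energy and enthalpy stay harmonic. That treatment returns a 51.5 kcal/mol barrier at ωB97M-V/def2-TZVP//B3LYP-D3(BJ)/def2-SVP in the gas phase, in free energy (low modes after Grimme, 1 atm), above the reactant at its lowest located minimum. Moving the standard state then yields a 51.5 kcal/mol barrier at ωB97M-V/def2-TZVP//B3LYP-D3(BJ)/def2-SVP in the gas phase, in free energy (low modes after Grimme, 1 M), above the reactant at its lowest located minimum.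

The step ends with a 9.3 kcal/mol reaction energy at ωB97M-V/def2-TZVP//B3LYP-D3(BJ)/def2-SVP in the gas phase, in electronic energy, between the minima at the two ends of the path. Beside it stands a 7.9 kcal/mol reaction energy at B3LYP-D3(BJ)/def2-SVP in the gas phase, in electronic energy, between the minima at the two ends of the path. Alongside comes a 9.3 kcal/mol reaction energy at ωB97M-V/def2-TZVP//B3LYP-D3(BJ)/def2-SVP in the gas phase, in electronic energy, between the reactant and the product, each at its lowest located minimum. The blind forecast of 3.0 kcal/mol for the reaction energy in electronic energy between the reactant and the product, each at its lowest located minimum at ωB97M-V/def2-TZVP//B3LYP-D3(BJ)/def2-SVP in the gas phase was 6.3 kcal/mol too low.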